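You asked what happens at the furan here, and the place to start is the bonds that change: `[Rh+2:6]<-1<-2<-3<-4([O:5]C(=[O:2])C(C)(C)C)(<-[cH-]5[cH]1[cH]2[cH]3[cH]45)<-[n:1]1c(nc2c(c1-c1occ[cH:3]1)ccn2Cc1ccc(OC)cc1)OC>>[Rh+2:6]<-1<-2<-3<-4<-5(<-[cH]6[cH]2[cH]3[cH-]5[cH]46)([c:3]2c(occ2)-c2[n:1]1c(OC)nc1c2ccn1Cc1ccc(cc1)OC)<-[O:5]=C([OH:2])C(C)(C)C`

In the drawing Rh6-C3 and H3-O2 form while C3-H3 breaks. As drawn, the step is a metalation of an aromatic carbon by rhodium, with the proton passed to a bound carboxylate. An arrow shows a ligand atom that lends electrons to the metal, and arrows from neighbouring carbons stand for one side-on hold. The ligands on Rh6 at the start include cyclopentadienyl and pivalate. N1 also sits on Rh6; it is a ring nitrogen of the pyrimidine, flanked by the carbon with the methoxy group and the carbon that carries the furan. At the start C3 touches Rh6, a contact that is not drawn. The system bears one positive charge overall, and no counterion was included. OrbMol v2 (a neural network potential) provided both energies and geometries.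

Given the drawing, the kind of step, a note on the starting form and no number, the forecaster read a cationic half-sandwich centre whose bare cyclopentadienyl ring donated less than a permethylated one, which left rhodium electrophilic enough to hold C3 firmly. It took N1 as the anchor, pictured O2 of the pivalate pointing toward H3, and reasoned that with C3 already touching Rh6, much of the cost of pre-organisation was paid and only a short proton shuttle remained. The electron-rich pivalate looked like a good internal base, and the acidic, electron-rich furan C3-H3 suited electrophilic help from the metal. Against this it weighed the wide exterior angles of a metal ring fused to a furan, along with the methoxy group crowding the metal, and it settled on a moderate barrier. It pictured a fairly central saddle point with the proton in flight, Rh6-C3 almost formed and C3-H3 well stretched. For the product it set the strong metal-aryl bond and the lost strain against the weaker donor, the neutral acid held through its carbonyl oxygen, and it judged the step mildly downhill.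

Now turn to the calculation, and begin with the carbon that meets the metal. Rh6-C3 goes from 2.48 Å in the reactant form to 2.19 Å at the saddle point and to 2.02 Å in the product form. The guess for Rh6-C3 at the saddle point, 2.13 Å, lay 0.06 Å too short. Next, follow the proton on its way from C3 to O2. In the reactant form C3-H3 is 1.08 Å, at the transition state 1.29 Å. On C3-H3 in the transition state the forecaster named 1.35 Å, which is 0.06 Å too long. At the saddle point H3-O2 is 1.35 Å, in the product form 0.98 Å. The angle C3-H3-O2 measures 165° at the saddle. Then look at the atoms that stay on the metal throughout. At the transition state Rh6-N1 comes to 2.11 Å; it is 2.09 Å in the reactant form and 2.12 Å in the product form. At the saddle point Rh6-O5 measures 2.07 Å; it is 2.02 Å in the reactant form and 2.15 Å in the product form. At the saddle point the angle N1-Rh6-C3 is 79°, in the product form 79°. At the transition state the angle O5-Rh6-C3 comes to 98°.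

That leaves the energies. OrbMol v2 was fitted to ωB97M-V/def2-TZVPD; a small network taught at that level on like steps corrected its electronic energies. The electronic energies contain no zero-point energy, and a hydrogen moves in this step. The start is the form with one arm of the carboxylate free, and the cost of getting there from the chelate is left out. Counting starts at the starting form, in gas-phase electronic energy. The passage of the proton costs a barrier of 6.6 kcal/mol. A single initial conformer stands behind the barrier. The forecast of 11.0 kcal/mol for the barrier ended up 4.4 kcal/mol too high. The step ends 13.9 kcal/mol below its start. For the end minus the start the forecast stood at -4.0 kcal/mol, 9.9 kcal/mol too high. The other steps of the cycle were not computed.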